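`CC(=O)[CH2:1][O:8][N:3](C)C`

Two bonds have to change, C1-N3 to form and C1-O8 to break, in `CC(=O)[CH2:1][O:8][N:3](C)C>>CC(=O)[CH2:1][N+:3](C)(C)[O-:8]`. This step is classed by the bonds that change in it: a carbon-nitrogen bond forms and a carbon-oxygen bond breaks; the other members are steps that start from one molecule, taken from two public data sets and computed anew, that share this pattern. The sorting looks at the changing bonds and at which of them share an atom, at nothing beyond in the molecule; the members hold up to 10 non-hydrogen atoms.

The reactant is a methyl ketone, an open chain of eight non-hydrogen atoms with no formal charge anywhere in it. Its methylene carbon C1 carries two hydrogens and stands between the carbonyl carbon and O8. O8 has two neighbours, C1 and N3. N3 is a neutral nitrogen with three neighbours, namely O8 and two methyl groups. The three reacting atoms are therefore drawn as a chain running C1, O8, N3, in which C1 and N3 are two bonds apart and share no bond. C1 is the one carbon whose neighbours differ between the two sides of the arrow.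

The product is an amine oxide, an isomer of the reactant, and what is new in it is the bond from C1 to N3. N3 now bears four neighbours and a formal positive charge, while O8 bears a single neighbour, N3, and a formal negative charge. The drawings fix the two ends of the step and the bonds that differ between them; the route between those ends is left open by them.

Both barriers count from the minimum at the reactant end of the path, at B3LYP-D3(BJ)/def2-SVP, with geometries and harmonic frequencies of that level, as an ideal gas at 298.15 K and 1 atm; in this class one molecule passes through the saddle point. Zero-point energy, thermal enthalpy and entropy all change on the way up; the first two changes, and minus the temperature times the third, make the electronic barrier a free energy of activation. The electronic barrier of this step, 73.3 kcal/mol, becomes 72.1 kcal/mol in free energy: the correction amounts to -1.2 kcal/mol. 111 steps counted for the class: a median correction of -1.6 kcal/mol, four in five between -2.4 kcal/mol and -0.5 kcal/mol; this step's correction lies inside that range. To estimate a further step of this class, take 1.6 kcal/mol off its electronic barrier and expect to be within 1.1 kcal/mol, as for at least four in five counted steps. What the median correction gives here, 71.7 kcal/mol, misses the computed 72.1 kcal/mol by 0.4 kcal/mol: inside the margin.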